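Which groups sit on the reacting atoms? The methyl member runs as drawn: `C/[CH:2]=[CH:1]/[CH:7]=[CH2:4].N#C[C:5]#[C:8]C#N>>C[C@H:2]1[CH:1]=[CH:7][CH2:4][C:5](C#N)=[C:8]1C#N`. Its methyl group stands on C2, a diene end that takes a new bond. The nitro member starts from `[CH2:4]=[CH:7]/[CH:1]=[CH:2]/[N+](=O)[O-]` and has a nitro group on that same C2. The alkyne is the same in both, with a cyano group on C5 and one on C8, and C4 is a methylene end. Two bonds form, C4-C5 and C2-C8, and a ring of six atoms closes. C1-C2 drops to a single bond, C4-C7 drops to a single bond, C5-C8 drops to a double bond, and C7-C1 rises to a double bond.

What should the swap on C2 do to the barrier? The forecaster reasoned that the diene would supply the electrons and that the alkyne would accept them. It reasoned that a methyl group would slightly raise the filled orbital of the diene. The forecaster expected the nitro group to pull electron density out of the diene and to widen the gap to the empty orbital of the alkyne. The forecaster concluded that the methyl member would have the clearly lower barrier. The forecaster guessed the size of that difference from a small benefit of the methyl group and a large penalty of the nitro group.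

The setting, unless another is named: electronic energy, ωB97M-V/def2-TZVP//B3LYP-D3(BJ)/def2-SVP, the gas phase, with a barrier measured from the separated molecules. The blind forecast that the methyl member would have the lower barrier holds: the barrier in electronic energy above the separated molecules at ωB97M-V/def2-TZVP//B3LYP-D3(BJ)/def2-SVP in the gas phase for the methyl member, 14.4 kcal/mol, is lower than that for the nitro member, 20.6 kcal/mol. On the size of that gap, the blind forecast of 6.0 kcal/mol for the gap by which the methyl member would lie below the other, both barriers taken in electronic energy above the separated molecules at ωB97M-V/def2-TZVP//B3LYP-D3(BJ)/def2-SVP in the gas phase, came out 0.2 kcal/mol too small, which counts as a hit. Between the two members, the barrier in electronic energy above the separated molecules at ωB97M-V/def2-TZVP//B3LYP-D3(BJ)/def2-SVP in the gas phase of the nitro member lies 6.2 kcal/mol above that of the methyl member.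

What happens at the bond on the changed carbon? The group stands on C2. The bond to ask about is C2-C8. C2-C8 at the transition state of the nitro member, 2.40 Å, is shorter than that bond at the transition state of the methyl member, 2.59 Å.

And at the other end of the diene? The second new bond, C4-C5, closes at the methylene end. C4-C5 at the transition state of the nitro member, 2.21 Å, is longer than that bond at the transition state of the methyl member, 2.13 Å.

By bond order is meant the Wiberg bond order in the IAO basis, by charge the IAO charge, at B3LYP-D3(BJ)/def2-SVP. How evenly do the two new bonds develop within each member? In the methyl member, C2-C8 at the transition state of the methyl member, 2.59 Å, is longer than C4-C5, 2.13 Å, and at the transition state of the methyl member, C2-C8 is less advanced than C4-C5. In the nitro member, C4-C5 at the transition state of the nitro member, 2.21 Å, is shorter than C2-C8, 2.40 Å.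

What charges sit on the atoms that bond? At the methylene end, the charge on C4 at the transition state of the nitro member, -0.22 e, is more positive than that at the transition state of the methyl member, -0.25 e. At its partner, the charge on C5 at the transition state of the methyl member, -0.03 e, and that at the transition state of the nitro member, -0.04 e, are about the same. At the alkyne carbon that bonds to C2, the charge on C8 at the transition state of the methyl member, -0.06 e, is more negative than that at the transition state of the nitro member, -0.02 e.

Where on the path do the saddle points stand, and where does the step end? The transition state is early in both members. For the ring products, the reaction energy in electronic energy between the separate, relaxed molecules of the two sides at ωB97M-V/def2-TZVP//B3LYP-D3(BJ)/def2-SVP in the gas phase for the methyl member, -70.1 kcal/mol, is lower than that for the nitro member, -65.9 kcal/mol.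

Does the C4-C5 distance at the transition state go along with the barrier here?

In this pair the lower barrier in electronic energy above the separated molecules at ωB97M-V/def2-TZVP//B3LYP-D3(BJ)/def2-SVP in the gas phase goes with the shorter C4-C5 distance at the transition state.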